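Take a look at the step on the board: `c1(O)c(ccc(c1)/[CH:4]=[CH:1]/C(/C=C(/C=C/c1ccc(cc1)O)O)=O)O.o1[cH:5][cH:7][cH:6][cH:9]1>>c1(c(O)cc([C@H:4]2[C@@H:1]([C@H:9]3O[C@@H:5]2[CH:7]=[CH:6]3)C(/C=C(O)/C=C/c2ccc(O)cc2)=O)cc1)O`. Two bonds have to be made, C4-C5 and C1-C9, and no bond is broken outright. What else changes in the drawing? C1-C4 turns into a single bond, C5-C7 and C6-C9 drop to single bonds, and C7-C6 becomes double. As drawn, the step is a Diels-Alder reaction.

Now read the neighbours of the reacting atoms. On the substrate, C1 carries the carbonyl carbon, and C4 carries the ring with two hydroxyl groups. The other end of the substrate carries a ring with one hydroxyl group. On the furan, C5 and C9 are the two carbons bonded to the ring oxygen, and in the product that oxygen bridges C5 and C9. The two ends of the alkene carry different groups, whereas the two reacting ends of the furan carry the same. Does that difference show in the new bonds? Which of them is shorter at the transition state? Behind the geometries and energies stands OrbMol v2, a neural network potential. The potential was fitted to ωB97M-V with def2-TZVPD. A small network trained on like steps at the potential's target DFT level corrected both geometries and energies.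

C4-C5 at the saddle, 2.01 Å, is shorter than C1-C9, 2.20 Å. Now for bond orders: the charges and the Wiberg bond orders were computed with GFN2-xTB. The new bonds stand at C4-C5 with a bond order of 0.42 at the transition state and C1-C9 with a bond order of 0.31. The alkene bond shows C1-C4 with a bond order of 1.37. In the furan ring you read C5-C7 with a bond order of 1.28, C6-C9 with a bond order of 1.32 and C7-C6 with a bond order of 1.56.

Which partner gives electrons in this step, the substrate or the furan? The furan has given up electron density at the transition state, and the substrate has taken up electron density at the transition state.

How high is the barrier, and where does the step finish? One convention comes in here: the measure is gas-phase electronic energy, from the complex of both partners. The calculation puts this step at a 24.9 kcal/mol barrier. For the product you have an energy of reaction of -3.5 kcal/mol, between the two end minima. The start is one located arrangement of the partners, in one conformer, which need not be the lowest. The carbonyl group on the alkene lies under the diene (endo), and the other approach is not told here.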